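Read the two reactants as drawn. In `C[CH:5]=O` the carbon C5 carries a methyl group, a carbonyl oxygen and the hydrogen H5. In `N[C:7]#[N:2]` the carbon C7 is triply bonded to N2 and carries an amino group. The product `C[C:5](=O)/[N:2]=[CH:7]/N` is a single molecule. Set the drawings side by side and the changes can be listed. C5-H5 breaks. C5-N2 forms, and C7-H5 forms as well. C7-N2, drawn triple in the reactant, drops to a double bond in the product. The four atoms C5, H5, C7 and N2 make up a ring of four atoms at the transition state.

What would one expect from these structures alone? A forecaster who saw no number expected a costly climb for a four-atom ring built from two closed-shell partners with no catalyst. It reasoned that the bond from the carbonyl carbon to its hydrogen is fairly weak and that the hydrogen could leave with hydride character. The forecaster thought that the lone pair on the cyano nitrogen could attack the carbonyl carbon, which should soften the cost. The forecaster argued that the amino group would make the cyano carbon a poorer acceptor for that hydrogen. On geometry, the forecaster pictured the hydrogen bridging the two carbons, so the breaking bond should be strongly stretched. It reasoned that the new carbon-nitrogen bond would be less developed than the hydrogen shift at the saddle point.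

The RGD1 data set gives the saddle point and the energies: electronic energies at B3LYP-D3/TZVP in the gas phase, each side as the set optimised it, each molecule on its own. Ours, on the set's geometries, are the bond orders (Wiberg, IAO basis) and the IAO charges, at B3LYP-D3(BJ)/def2-SVP. The set assigned the saddle point to this reaction with a trained classifier, and it reports no path followed from it at a DFT level.

How long are the three forming and breaking bonds? The optimised saddle point has C7-H5 at 1.44 Å and C5-N2 at 1.92 Å and C5-H5 at 1.41 Å at the transition state. For the breaking bond, the forecast of 1.55 Å for C5-H5 is 0.14 Å longer than the calculated value and counts as a hit. On the heavy-atom contact: the forecast of 1.75 Å for C5-N2 is 0.17 Å shorter than the calculated value.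

How far has each bond come? Bond orders answer that, and here C5-H5 has made 55% of its change in bond order, while C7-H5 has made 39% of its change in bond order. The forecast that C5-H5 would be further along than C5-N2 at the transition state holds: at the transition state, C5-H5 is further along than C5-N2; by the shares of their change, 55% for C5-H5 and 37% for C5-N2. The two new bonds can be set against each other too: at the transition state, C7-H5 and C5-N2 are about equally far along. The fourth bond of the ring, the one that only changes its order, shows a bond order of 2.10 for C7-N2 at the transition state. As for where the saddle point stands between the two sides, the three forming and breaking bonds have made 43% of their change in bond order on average, and this is a central transition state.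

Now the energies. The calculation finds a 56.7 kcal/mol barrier above the separate reactants. Regarding that height, the blind forecast of 75.0 kcal/mol for the barrier lies 18.3 kcal/mol over the calculated value. Comparing the two sides yields a -28.9 kcal/mol reaction energy. For the back reaction the result is a reverse barrier above the product that comes to 85.5 kcal/mol.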